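The forecaster could see the structures, the bonds that change, the level, the medium and what was asked. It could see no number of the calculation. I start where it started, from the drawing.

The reaction as drawn is `O=c1o[cH:7][c:3](-c2ccccc2)[cH:6][cH:9]1.Br[C:1]#[CH:2]>>O=C1O[C@H:7]2[C:3](c3ccccc3)=[CH:6][C@@H:9]1[CH:2]=[C:1]2Br`. The step drawn here, read from left to right, is a Diels-Alder reaction of a 2-pyrone with an alkyne. Partner A is `O=c1[cH:9][cH:6][c:3](-c2ccccc2)[cH:7]o1`, which bears C3, C6, C7 and C9, and partner B is `[CH:2]#[C:1]Br`, which bears C1 and C2.

I walk round partner A. The ring holds the carbonyl carbon, the ring oxygen, then C7, C3, C6 and C9, and C9 is bonded back to the carbonyl carbon. C7 is bonded to the ring oxygen. C3 bears the phenyl group. In partner B, C1 bears the bromine and C2 bears a hydrogen.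

Now I commit to the bond changes. Two bonds form: C9-C2 and C7-C1. Nothing breaks as drawn. C6-C3 rises to a double bond. C9-C6 and C3-C7 each drop to a single bond. The triple bond C2-C1 ends as a double bond. The carbonyl and the ring oxygen stay in place as a bridge.

Next comes the forecaster's reasoning. The forecaster reasoned that the alkyne would have to bend and that the pyrone would have to give up its delocalization. It reasoned that the phenyl group would help a little and that the halogen would offer mild activation. From those costs the forecaster inferred a figure for the barrier.

The lengths came from the two ends of each new bond. The forecaster mistakenly reasoned that C9 would be the electron-poor end of the diene because of its neighbouring carbonyl, which in fact makes the far end, C7, electron-poor. It reasoned, also mistakenly, that C7 would be the electron-rich end because of the ring oxygen, which in fact makes C9 the electron-rich end. The forecaster expected C2 to carry the larger share of the occupied pi density in partner B. On the forecaster's mistaken view of the diene, C9-C2 should be the shorter bond because it would join an electron-poor end to an electron-rich carbon. On the same mistaken view, C7-C1 should be the longer bond because both carbons would be somewhat electron-rich and C1 would carry the bromine. The forecaster pictured a transition state midway along the path.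

Now the calculation. The saddle point has a single imaginary frequency of 487i cm-1, and along the path the bonds change in one stage.

I take one bond at a time. The optimised structure has a C9-C2 distance of 2.35 Å at the transition state. The forecast of 2.18 Å for C9-C2 was 0.17 Å too short. The path finishes with a C9-C2 distance of 1.53 Å at the product end of the path.

Next is C7-C1. The saddle point holds a C7-C1 distance of 2.18 Å at the transition state. For this contact, the forecast of 2.38 Å for C7-C1 was 0.20 Å too long. The path closes with a C7-C1 distance of 1.52 Å at the product end of the path.

What does the motion at the saddle point look like? Of the stretching of the two forming bonds in the imaginary mode, C9-C2 makes up 35%, and of the stretching of the two forming bonds in the imaginary mode, C7-C1 makes up 65%.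

Now I want the bonding itself. Charges are IAO charges and bond orders are Wiberg bond orders in the IAO basis, at B3LYP-D3(BJ)/def2-SVP. The forming bonds show a C9-C2 bond order of 0.27 at the transition state and a C7-C1 bond order of 0.34. The pyrone ring carries a C6-C3 bond order of 1.37, a C9-C6 bond order of 1.45 and a C3-C7 bond order of 1.33. The alkyne unit has a C2-C1 bond order of 2.46.

How far have the new bonds come? C9-C2 has covered 28% of the way to its product bond order, and C7-C1 has covered 34% of the way to its product bond order. On average the two forming bonds stand at 31% of their change in bond order. On the look of the transition state, the blind forecast that the transition state would be central does not hold: the transition state is early.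

What passes between the partners? Partner A has given up 0.07 e of charge at the transition state, and partner B has taken up 0.07 e of charge at the transition state.

That leaves the energies. Energies are given in electronic energy at M06-2X/def2-TZVP//B3LYP-D3(BJ)/def2-SVP in the gas phase, unless something else is named, and a barrier is counted from the separated molecules. Across the whole step the calculation gives a -41.7 kcal/mol reaction energy in electronic energy between the separate, relaxed molecules of the two sides at M06-2X/def2-TZVP//B3LYP-D3(BJ)/def2-SVP in the gas phase.

I check the medium next. Going from the gas phase to the SMD (solvation model based on density) continuum model of acetonitrile at B3LYP-D3(BJ)/def2-SVP, in electronic energy, moves the barrier, counted from the separated molecules, by 0.4 kcal/mol, which counts as about the same. Going from the gas phase to the SMD (solvation model based on density) continuum model of toluene at B3LYP-D3(BJ)/def2-SVP, in electronic energy, moves the barrier, counted from the separated molecules, by 0.2 kcal/mol, which counts as about the same.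

Now I go to the barrier itself. Keeping the structures of the saddle point and of the minima on both sides as B3LYP-D3(BJ)/def2-SVP gave them, the barrier in electronic energy above the separated molecules in the gas phase is 16.6 kcal/mol at B3LYP-D3(BJ)/def2-SVP, 24.8 kcal/mol at B3LYP/6-31G(d), 19.1 kcal/mol at M06-2X/6-31G(d), 16.7 kcal/mol at PBE0-D3(BJ)/def2-TZVP and 22.1 kcal/mol at M06-2X/def2-TZVP. The blind forecast of 25.0 kcal/mol for the barrier in electronic energy above the separated molecules at M06-2X/def2-TZVP//B3LYP-D3(BJ)/def2-SVP in the gas phase was 2.9 kcal/mol too high.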